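How high is the barrier of this step, `C/[N:5]=[N+:3](\C)[N-:6]C(=O)C(F)(F)F.C1CC1[C:8]#[CH:9]>>C[N:5]1[N:3](C)[N:6](C(=O)C(F)(F)F)[C:8](C2CC2)=[CH:9]1`, and how far does that figure differ from one setting to another?

Start with the ring of five reacting atoms at the saddle point: N5, N3 and N6 of a nitrogen chain, and C8 and C9 of an alkyne. Take the chain. In `C/[N:5]=[N+:3](\C)[N-:6]C(=O)C(F)(F)F` three nitrogens stand in a row. N3, in the middle, bears a methyl group and the formal positive charge. N5, at one end, bears the other methyl group and is joined to N3 by a double bond. N6, at the far end, bears the formal negative charge and the trifluoroacetyl group. Now the other molecule. In `[CH:9]#[C:8]C1CC1` the triple bond joins C8 and C9; C9 carries the hydrogen, and C8 carries the cyclopropyl group.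

Both molecules have two reactive ends, and those ends differ, so two pairings can be drawn. This step is the one that joins the methyl-bearing end of the chain to the hydrogen-bearing alkyne carbon, and the trifluoroacetyl-bearing end to the cyclopropyl-bearing carbon. That pairing gives `C[N:5]1[CH:9]=[C:8](C2CC2)[N:6](C(=O)C(F)(F)F)[N:3]1C`. Its ring, counted as drawn, has five atoms and one double bond, between C8 and C9. Each of the three nitrogens there has three single bonds, and no atom bears a formal charge. The methyl groups stay on N5 and N3, the hydrogen stays on C9, and the trifluoroacetyl and cyclopropyl groups stay on N6 and C8. The reactants reach that ring in a single step, through one saddle point, and the question now is how high that saddle point stands.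

No structure was relaxed in a solvent: each number there rests on single points at the gas-phase geometries and is set against the gas phase; energies are electronic, at B3LYP-D3(BJ)/def2-SVP, the barrier counted from the complex of the two partners; 0.5 kcal/mol or less counts as about the same.

For the step as drawn, the calculation arrives at a barrier of 16.1 kcal/mol in the gas phase.

In the conductor-like model acetonitrile lowers the barrier by 0.1 kcal/mol and toluene leaves it unchanged to the tenth of a kcal/mol: both count as about the same as in the gas phase.

In SMD acetonitrile lowers the barrier by 0.4 kcal/mol and toluene lowers it by 0.6 kcal/mol: the first counts as about the same as in the gas phase.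

The two continuum models part most for toluene: SMD gives a barrier 0.6 kcal/mol lower than the conductor-like model.

The charges are IAO charges.

The labelled atoms are the atoms of the new ring as drawn, N5, N3 and N6 of the chain and C8 and C9 of the alkyne: N5-C9 and N6-C8 are the new bonds, N5-N3 drops to a single bond, C9-C8 drops to a double bond, and N3-N6 stands as a single bond on both sides as drawn.

At the transition state the labelled atoms bear 0.29 e less charge, signs aside, than at the reactant end of the path.

In every 100 steps computed alike whose labelled atoms bear over 0.10 e less charge, signs aside, at the transition state, acetonitrile in the conductor-like model lowers the barrier in 31, raises it in 34 and leaves it about the same in 35: this step belongs to the 35 with about the same barrier; in SMD acetonitrile leaves this step's barrier about the same.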